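`CC[C:4](C)=[N+:3]=[N-:9].c1cncc(C[C:8]#[CH:5])c1>>CC[C@@:4]1(C)[N:3]=[N:9][CH:5]=[C:8]1Cc1cccnc1`

`CC[C:4](C)=[N+:3]=[N-:9].COC(=O)CC[C:8]#[CH:5]>>CC[C@:4]1(C)[N:3]=[N:9][CH:5]=[C:8]1CCC(=O)OC`

Taken from left to right as drawn, each of the two reactions is a 1,3-dipolar cycloaddition of a diazo compound to an alkyne.

The 3-pyridyl member and the (methoxycarbonyl)methyl member share their diazo compound: a chain C4, N3, N9 in which C4 carries a methyl and an ethyl group, N3 is drawn with a positive formal charge and N9 with a negative one. Beside it, on the left-hand side of each reaction, stands a terminal alkyne with hydrogen on C5 and a methylene carbon on C8. The right-hand side of each reaction is one molecule, with a ring of five atoms in the sequence C4, N3, N9, C5, C8. Two bonds form, the same in both members: C4-C8 and N9-C5. The double bond C4-N3 drops to a single bond, and the triple bond C8-C5 is drawn as a double bond on the right-hand side. The formal charges on N3 and N9 are gone from the drawing. The one group that is changed hangs on the methylene carbon attached to C8. In the 3-pyridyl member it is a pyridine ring, bonded to that methylene through a ring carbon; in the (methoxycarbonyl)methyl member it is a second methylene carrying the methoxycarbonyl group. On both sides of each reaction this group stands one carbon away from C8, with the methylene between them.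

The same structures, those optimised at B3LYP-D3(BJ)/def2-SVP, are used at both levels; two reaction energies within 1.0 kcal/mol of each other are too close to call; otherwise the more negative one is named as the lower; gas phase and electronic energy are common to the four reaction energies; either member's reaction energy is a difference between the separate, relaxed molecules of the two sides: right-hand side less left-hand side.

Taken at B3LYP/def2-SVP, the reaction energy is -48.8 kcal/mol in the 3-pyridyl member's case and -48.7 kcal/mol in the (methoxycarbonyl)methyl member's: a difference of 0.1 kcal/mol, too close to call.

The 3-pyridyl member has a reaction energy of -58.3 kcal/mol at B3LYP-D3(BJ)/def2-SVP, the (methoxycarbonyl)methyl member one of -59.4 kcal/mol; the (methoxycarbonyl)methyl member's reaction energy is the lower of the two, by 1.1 kcal/mol.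

On paper, the (methoxycarbonyl)methyl member's reaction forwards and the 3-pyridyl member's backwards add up to an exchange, whose energy is the (methoxycarbonyl)methyl member's reaction energy less the 3-pyridyl member's.

Between B3LYP/def2-SVP and B3LYP-D3(BJ)/def2-SVP the shifts in reaction energy are -9.5 kcal/mol for the 3-pyridyl member, -10.7 kcal/mol for the (methoxycarbonyl)methyl member; that takes the difference from +0.1 kcal/mol to -1.1 kcal/mol: a change of 1.2 kcal/mol.

Within the class (566 counted pairs from 491 reactions), one reaction energy shifts by 6.8 kcal/mol and a pair's difference by 0.8 kcal/mol (median sizes); in eight pairs out of ten the difference changes by 1.6 kcal/mol at most; ranking is possible at B3LYP/def2-SVP for 415 pairs: at B3LYP-D3(BJ)/def2-SVP the ranking comes out the same in 372, opposite in 7, too close to call in 36; this pair was itself counted for the class.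

If a pair is a new one of this class, the difference at B3LYP/def2-SVP serves as the estimate at B3LYP-D3(BJ)/def2-SVP, to within 1.6 kcal/mol eight times out of ten; the ranking is kept in 372 of 415 ranked pairs; for a single reaction energy the median shift is 6.8 kcal/mol: at least twice a difference's 0.8 kcal/mol; the accuracy of either level is not what these counts test.

This pair's own difference changes by 1.2 kcal/mol between the two settings, within the rule's 1.6 kcal/mol; the call is too close at B3LYP/def2-SVP; at B3LYP-D3(BJ)/def2-SVP the lower reaction energy belongs to the (methoxycarbonyl)methyl member.

How often such an estimate holds was counted on some computed cases of the class; for further cases it may hold less often.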